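`C[C:1]([CH:6]=[CH2:3])=[CH2:8].C/[CH:5]=[CH:9]/C=O`

What has to be known before a barrier means anything? To begin with, which atoms take part. At the saddle point the reacting atoms C1, C6, C3, C9, C5 and C8 form a ring of six, with the diene s-cis and the approach exo. The diene is `C[C:1]([CH:6]=[CH2:3])=[CH2:8]`, a methyl group on C1 and methylene ends at C3 and C8. Its partner is `C/[CH:5]=[CH:9]/C=O`, where C9 bears the aldehyde group and C5 a methyl group. The product is `C[C:1]1=[CH:6][CH2:3][C@H:9](C=O)[C@@H:5](C)[CH2:8]1`.

Reading the drawn structures forward, two bonds form: C3-C9 is a new bond, and C8-C5 is a new bond. C3-C6 drops to a single bond, C1-C8 drops to a single bond, and C9-C5 drops to a single bond. C6-C1 rises to a double bond. The carbon ring of the product has six members, and the aldehyde group on C9 stands next to the methyl group on C5.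

How high is the climb to this saddle point, and how does the answer depend on who is asked? A convention comes before any energy: the level is B3LYP-D3(BJ)/def2-SVP in the gas phase and the energies are given in electronic energy, unless something else is named; a barrier is counted from the separated molecules. The saddle point and the minima on both sides were optimised there, and every other level is a single point on those structures.

At the geometry's own level, the computed result is a 12.6 kcal/mol barrier in electronic energy above the separated molecules at B3LYP-D3(BJ)/def2-SVP in the gas phase. The other side of the step lies at a reaction energy of -40.8 kcal/mol in electronic energy between the separate, relaxed molecules of the two sides at B3LYP-D3(BJ)/def2-SVP in the gas phase.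

What remains when the dispersion term is taken away? The single points then show a 22.7 kcal/mol barrier in electronic energy above the separated molecules at B3LYP/def2-SVP//B3LYP-D3(BJ)/def2-SVP in the gas phase. As for the term itself, at B3LYP-D3(BJ)/def2-SVP, in electronic energy, the D3(BJ) dispersion term lowers the barrier, counted from the separated molecules, by 10.1 kcal/mol. Beside it stands a reaction energy of -32.9 kcal/mol in electronic energy between the separate, relaxed molecules of the two sides at B3LYP/def2-SVP//B3LYP-D3(BJ)/def2-SVP in the gas phase.

What does another level with the same basis set say? Here the calculation finds a 16.1 kcal/mol barrier in electronic energy above the separated molecules at ωB97X-D/def2-SVP//B3LYP-D3(BJ)/def2-SVP in the gas phase. For the difference, set against B3LYP-D3(BJ)/def2-SVP, ωB97X-D/def2-SVP//B3LYP-D3(BJ)/def2-SVP raises the barrier, counted from the separated molecules, by 3.5 kcal/mol, both in electronic energy in the gas phase. With it comes a reaction energy of -49.1 kcal/mol in electronic energy between the separate, relaxed molecules of the two sides at ωB97X-D/def2-SVP//B3LYP-D3(BJ)/def2-SVP in the gas phase.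

And with the other basis set in its name? The answer for the product side is a reaction energy of -42.2 kcal/mol in electronic energy between the separate, relaxed molecules of the two sides at ωB97X-D/def2-TZVP//B3LYP-D3(BJ)/def2-SVP in the gas phase. The climb comes out as a 20.1 kcal/mol barrier in electronic energy above the separated molecules at ωB97X-D/def2-TZVP//B3LYP-D3(BJ)/def2-SVP in the gas phase. For this last comparison, set against B3LYP-D3(BJ)/def2-SVP, ωB97X-D/def2-TZVP//B3LYP-D3(BJ)/def2-SVP raises the barrier, counted from the separated molecules, by 7.5 kcal/mol, both in electronic energy in the gas phase.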